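In `C/[CH:9]=[CH:2]/[CH2:7][SiH2:6]c1ccccc1F>>C[C@H:9]([CH:2]=[CH2:7])[SiH2:6]c1ccccc1F`, the bond Si6-C9 has to be made and the bond Si6-C7 has to be broken. The step drawn here, read from left to right, is a 1,3-silyl shift of an allylsilane. On the left, Si6 is bonded to the methylene carbon C7; C7 is bonded to C2, and C2 carries a double bond to C9, the carbon that bears the methyl group. On the right, Si6 is bonded to C9, and the double bond joins C2 to C7 at the end of the chain. So silicon moves from one end of the three-carbon unit C7, C2, C9 to the other. Si6 keeps its two hydrogens and its benzene ring, which carries fluorine on the carbon next to the one bonded to Si6. C2 stays bonded to both C7 and C9, and C7 keeps its two hydrogens. C9 keeps its methyl group and its hydrogen; on the right it has four different neighbours, namely the methyl carbon, hydrogen, Si6 and C2, and so it is a stereocentre. No atom enters or leaves, so the two sides are isomers. The bond orders are of Wiberg's kind, in the IAO basis. In the same step, C7-C2 rises to a double bond and C2-C9 drops to a single bond.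

Now the path itself, from the reactant end to the product end. Barriers are counted from the minimum at the reactant end of the path; unless something else is named they are given in electronic energy, in the gas phase, at B3LYP-D3(BJ)/def2-SVP. The path runs in one stage. Where does the transition state lie? The transition state lies at 52% of the stretch of the path in which the bonds change. At that saddle point, Si6-C9 and Si6-C7 are the bonds to read. 52% into the stretch of the path in which the bonds change, the electronic energy at B3LYP-D3(BJ)/def2-SVP in the gas phase stands at 50.6 kcal/mol above the minimum at the reactant end of the path; Si6-C9 is 2.30 Å long (bond order 0.28), Si6-C7 is 2.32 Å long (0.27). How high does the transition state stand? The calculation gives a barrier of 50.6 kcal/mol in electronic energy above the minimum at the reactant end of the path at B3LYP-D3(BJ)/def2-SVP in the gas phase, next to a barrier of 48.4 kcal/mol in electronic energy above the minimum at the reactant end of the path at ωB97M-V/def2-TZVP//B3LYP-D3(BJ)/def2-SVP in the gas phase. How far have the two bonds changed at that point? The two forming and breaking bonds have made 51% of their change in bond order at the transition state, on average: by that measure (under 40% early, over 60% late) it is central; where it lies on the way, in per cent of the stretch, is another measure. Toward the close of the stretch, Si6-C9 and Si6-C7 are again the bonds to read. 98% into the stretch of the path in which the bonds change, the electronic energy at B3LYP-D3(BJ)/def2-SVP in the gas phase stands at 26.2 kcal/mol above the minimum at the reactant end of the path; Si6-C9 is 1.95 Å long (bond order 0.80), Si6-C7 is 2.84 Å long (0.05). The point at 98% of that stretch is not the path's end: its energy stands 21.8 kcal/mol above the minimum at the product end of the path. The step as drawn comes with a 4.4 kcal/mol reaction energy in electronic energy between the minima at the two ends of the path at B3LYP-D3(BJ)/def2-SVP in the gas phase.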